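`c1ccc(O[C:10]([CH:2]=[C:7]=[O:8])=[O:3])cc1.C1CC1[CH:4]=[O:1]>>c1ccc(O[C:10]2=[CH:2][C:7](=[O:8])[O:1][C@@H:4](C3CC3)[O:3]2)cc1`

`c1ccc(O[C:10]([CH:2]=[C:7]=[O:8])=[O:3])cc1.[CH2:4]=[O:1]>>c1ccc(O[C:10]2=[CH:2][C:7](=[O:8])[O:1][CH2:4][O:3]2)cc1`

The two reactions shown share their class: either one, taken from left to right as drawn, is a [4+2] cycloaddition of an alpha-oxoketene with a carbonyl compound to a 1,3-dioxin-4-one.

One group separates the two drawings: C4 carries a cyclopropyl ring in the cyclopropyl member and a hydrogen in the hydrogen member. On the left-hand side of each reaction stand two molecules. One is the alpha-oxoketene, a phenyl ester with O3 double-bonded to its carbonyl carbon C10. C10 is joined to C2, C2 is double-bonded to the ketene carbon C7, and C7 bears O8. The other molecule is the carbonyl compound, with C4 double-bonded to O1: cyclopropanecarbaldehyde in the cyclopropyl member, formaldehyde in the hydrogen member. On the right-hand side of each reaction stands one molecule, a six-membered ring that runs C10, C2, C7, O1, C4, O3 and back to C10.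

The bond changes are the same in both reactions. O3-C4 forms and C7-O1 forms, and these two new bonds close the ring. O3-C10 drops to a single bond, C2-C7 drops to a single bond, and C4-O1 drops to a single bond. C10-C2 rises to a double bond. The changed group sits directly on an atom whose bonds change: on the carbonyl carbon C4 on the left-hand side, and on the ring carbon C4, between O1 and O3, on the right-hand side. In the hydrogen member C4 carries two hydrogens on each side, one of them in the place of the cyclopropyl ring.

At neither level is a structure relaxed again: reactants and products stand as optimised at B3LYP-D3(BJ)/def2-SVP; the four reaction energies are electronic energies, computed for the gas phase; which member has the lower, that is the more negative, reaction energy is said only for differences above 1.0 kcal/mol; either member's reaction energy is a difference between the separate, relaxed molecules of the two sides: right-hand side less left-hand side.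

At M06-2X/def2-TZVP, -18.9 kcal/mol is computed as the reaction energy of the cyclopropyl member, -27.2 kcal/mol as that of the hydrogen member, so that the hydrogen member lies 8.3 kcal/mol lower.

At ωB97M-V/def2-TZVP the reaction energy of the cyclopropyl member is -18.0 kcal/mol and that of the hydrogen member -24.9 kcal/mol; the hydrogen member's reaction energy is the lower of the two, by 6.9 kcal/mol.

The difference, the hydrogen member's reaction energy less the cyclopropyl member's, is what a formal exchange would cost or give: the hydrogen member's reaction forwards together with the cyclopropyl member's backwards.

The cyclopropyl member's reaction energy shifts by +0.9 kcal/mol between M06-2X/def2-TZVP and ωB97M-V/def2-TZVP; the hydrogen member's shifts by +2.3 kcal/mol; the difference was -8.3 kcal/mol and becomes -6.9 kcal/mol: a change of 1.4 kcal/mol.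

Within the class (824 counted pairs from 468 reactions), a reaction energy shifts by 1.9 kcal/mol in the median, a difference by 0.3 kcal/mol (sizes only); eight in ten differences change by 0.5 kcal/mol at most; of 567 pairs with a lower member at M06-2X/def2-TZVP, that member is still the lower at ωB97M-V/def2-TZVP in 527, the other one in none, and the call is too close in 40; that count includes this pair.

If a further pair from the class is to be judged, take the difference at ωB97M-V/def2-TZVP to be its value at M06-2X/def2-TZVP: within 0.5 kcal/mol of that value eight times out of ten; the ranking is kept in 527 of 567 ranked pairs; one reaction energy alone shifts by 1.9 kcal/mol in the median, at least double the 0.3 kcal/mol of a difference; the 0.5 kcal/mol reflects how the differences scatter, not how accurate either level is.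

In this pair the difference changes by 1.4 kcal/mol, outside the rule's 0.5 kcal/mol; the ranking is the same both times: the hydrogen member lies lower at M06-2X/def2-TZVP and at ωB97M-V/def2-TZVP.

How often such an estimate holds was counted on some computed cases of the class; for further cases it may hold less often.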